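In `[H]/[N:5]=[CH:3]\[C:1](=O)[CH2:4][CH3:9]>>[CH2:9]=[CH2:4].O=[C:1]=[CH:3][NH2:5]`, N5-H9 forms. C9-H9 breaks, and C4-C1 breaks as well. What is called its class here: steps of two public data sets, computed anew, whose bonds form, break and change in order between the same elements and in the same pattern as this one's. The reactant `[H]/[N:5]=[CH:3]\[C:1](=O)[CH2:4][CH3:9]` is an open-chain ketone. Its carbonyl carbon C1 bears the oxygen and two carbon neighbours: on one side C4, the methylene carbon of an ethyl group, and on the other C3, the carbon of an imine. C3 carries one hydrogen of its own and is double-bonded to N5, and N5 carries one hydrogen. At the end of the ethyl group stands C9, a methyl carbon, and H9 is one of its three hydrogens. The chain of reacting heavy atoms runs N5, C3, C1, C4, C9, and these atoms bear nothing beyond their hydrogens and the oxygen on C1. One molecule enters the step and two leave it. H9 passes from C9 to N5, and C4-C1 breaks between the carbonyl carbon and the methylene carbon. At the saddle point the reacting atoms form a ring of six atoms: H9, N5, C3, C1, C4 and C9. C4-C9 rises to a double bond, and C4 and C9 leave as ethene, `[CH2:9]=[CH2:4]`. C1-C3 rises to a double bond and C3-N5 drops to a single bond in the second product, the aminoketene `[NH2:5][CH:3]=[C:1]=O`, where C1 bears the oxygen and C3, and C3 bears its own hydrogen and an amino group that holds H9. Gas phase, electronic energies, barriers from the minimum at the reactant end of the path; the geometries come from B3LYP-D3(BJ)/def2-SVP. +2.1 kcal/mol: by so much this step's barrier moves from M06-2X/def2-TZVP, 66.1 kcal/mol, to ωB97M-V/def2-TZVP, 68.2 kcal/mol. Among the 41 steps of its class computed alike the median move is +1.7 kcal/mol; between +0.6 kcal/mol and +2.3 kcal/mol lie eight of ten: this step lies inside that span. A next step of this class computed alike: its barrier at M06-2X/def2-TZVP plus the class's median, give or take 1.1 kcal/mol, is what to expect at ωB97M-V/def2-TZVP: it held in eight of ten or more of these steps. On this step itself 66.1 kcal/mol with the median added gives 67.8 kcal/mol, 0.4 kcal/mol from the 68.2 kcal/mol at ωB97M-V/def2-TZVP: within that allowance; taken as it is, the barrier at M06-2X/def2-TZVP misses that at ωB97M-V/def2-TZVP by 2.1 kcal/mol; this step is itself among the 41 steps counted.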